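At the reactant end of the path stand two partners, `[CH:8]#[N+:4][S-:7]` and `N#CC[C:9]1=[CH:6]CCCC1`. The reaction as drawn is `[CH:8]#[N+:4][S-:7].N#CC[C:9]1=[CH:6]CCCC1>>N#CC[C@:9]12CCCC[C@H:6]1[S:7][N:4]=[CH:8]2`.

The step drawn here, read from left to right, is a 1,3-dipolar cycloaddition of a nitrile sulfide to an alkene.

The nitrile sulfide is a chain of three atoms. C8 carries the only hydrogen of this molecule and is triple-bonded to N4, which bears a formal positive charge. N4 is bonded to S7, which bears a formal negative charge. The alkene is a six-membered ring with one double bond. That double bond joins C9 and C6. C9 carries the cyanomethyl group and no hydrogen, while C6 carries one hydrogen. The remaining four ring atoms are methylene groups, drawn alike on both sides of the arrow, and the cyano group is also drawn alike on both sides.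

Two bonds form: C8-C9 and S7-C6. C9-C6 drops to a single bond, and C8-N4, drawn triple on the left, is drawn double on the right. The product holds a new five-membered ring fused to the old six-membered one. The new ring runs through C8, N4, S7, C6 and C9 and back to C8. The two rings share the bond between C9 and C6. C9 then has four carbon neighbours, and C6 keeps its hydrogen.

Unless something else is named, an energy here is an electronic energy at B3LYP-D3(BJ)/def2-SVP in the gas phase, and a barrier is counted from the complex of the two partners. Also, the bond orders are of Wiberg's kind, in the IAO basis.

How far apart do C8 and C9 stand, and S7 and C6? 1% into the stretch of the path in which the bonds change, the electronic energy at B3LYP-D3(BJ)/def2-SVP in the gas phase stands at 10.5 kcal/mol above the complex of the two partners; C8-C9 is 2.64 Å long (bond order 0.05), S7-C6 is 3.02 Å long (0.06).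

Where does the transition state lie? The transition state lies at 30% of the stretch of the path in which the bonds change.

How high does the path reach? The calculation gives a 17.1 kcal/mol barrier in electronic energy above the complex of the two partners at B3LYP-D3(BJ)/def2-SVP in the gas phase. Beside it stands a 20.2 kcal/mol barrier in electronic energy above the complex of the two partners at ωB97M-V/def2-TZVP//B3LYP-D3(BJ)/def2-SVP in the gas phase.

How far have the bond changes come at that saddle point? Judged by how far the bond changes have come at the transition state, 31% on average (under 40% early, over 60% late), the transition state is early; the per cent of the stretch says where it lies on the way, which is another measure. The path runs in one stage.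

The bonds to read next are C8-C9 and S7-C6, the two that the drawing marks as new. 99% into the stretch of the path in which the bonds change, the electronic energy at B3LYP-D3(BJ)/def2-SVP in the gas phase stands at 20.5 kcal/mol below the complex of the two partners; C8-C9 is 1.54 Å long (bond order 0.95), S7-C6 is 2.13 Å long (0.87).

The point at 99% of that stretch is not the path's end: its energy stands 12.7 kcal/mol above the minimum at the product end of the path. The step comes with a -33.2 kcal/mol reaction energy in electronic energy between the minima at the two ends of the path at B3LYP-D3(BJ)/def2-SVP in the gas phase. B3LYP-D3(BJ)/def2-SVP puts this step's reaction energy too high: on the same geometries ωB97M-V/def2-TZVP gives -42.5 kcal/mol.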